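Notes to self, substrate `n1cc(-c2ccccc2)n2c1nccn2` plus fluorobenzyl bromide `c1cc(F)ccc1CBr`: `[n:6]1ccnn2c1ncc2-c1ccccc1.c1c(F)ccc(c1)[CH2:2][Br:1]>>c12ncc(-c3ccccc3)n1ncc[n+:6]2[CH2:2]c1ccc(cc1)F.[Br-:1]`.

The forecaster thought of a single concerted substitution in which neutral N6 would attack C2 from the back side and bromide would leave. It reasoned that two neutral molecules would become a cation and an anion with nothing to stabilise the charge. That penalty should push the barrier up. The forecaster judged N6 a somewhat weaker nucleophile than simple pyridine. It argued that the adjacent ring nitrogens and the electron-poor triazine ring would reduce the basicity of N6. The forecaster expected donation from the fused imidazole ring to offset this partly. The benzylic carbon should help from the other side, with the aryl ring delocalising partial positive charge at C2. The forecaster thought the para fluorine would have little net effect. It reasoned that the electrophile would be activated compared with a simple alkyl bromide. The forecaster also expected attraction between the two large partners to lower the saddle point. It judged that these terms would partly offset one another in the barrier. For the geometry, C2-Br1 should be stretched well beyond its normal length at the saddle point. The forecaster expected N6-C2 there to be clearly longer than the final bond.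

The change drawn is a substitution of halide by a pyridine-type ring nitrogen.

Reading the drawing: N6-C2 forms and C2-Br1 breaks, and bromide leaves as the anion.

The source of both energies and geometries is the neural network potential OrbMol v2.

Conventions for these notes: counting starts at the separate molecules, in gas-phase electronic energy, unless said otherwise.

Computed, this step has a barrier of 32.5 kcal/mol. The blind forecast of 20.0 kcal/mol for the barrier lay 12.5 kcal/mol too low. The path was followed from one starting conformer.

Now the saddle point itself. Around C2, the optimised structure has an angle N6-C2-Br1 of 166° at the saddle.

Next, N6-C2. The product picture has N6-C2 at 1.50 Å in the path's last minimum, and the saddle point shows N6-C2 of length 1.82 Å at the saddle point. The forecast of 2.02 Å for N6-C2 ended up 0.20 Å too long.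

A note on terms: bond orders (Wiberg) and charges are from GFN2-xTB. The bonding at the saddle point comes with a bond order of 0.58 for N6-C2 in the transition state and a bond order of 0.20 for C2-Br1. On the two partners, the substrate has given up charge at the saddle point, and the fluorobenzyl bromide has taken up charge at the transition state.

The bromine side remains. The reactant picture has a C2-Br1 separation of 1.96 Å at the reactant end of the path, and the saddle point has C2-Br1 measuring 2.71 Å in the transition structure. The guess of 2.50 Å for C2-Br1 ended up 0.21 Å too short. The potential approximates ωB97M-V in def2-TZVPD.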